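What does the following step cost, and what does its transition state look like? The reaction as drawn is `FC(Oc1ccc(cc1)-c1oc(c(n1)COc1cc(ccc1)/C(C)=C/Cn1c([nH:1][c:3](o1)=[O:8])=O)C)(F)F.[OH2:9]>>c1(COc2cc(ccc2)/C(=C/Cn2c([n:1][c:3](o2)[OH:8])=O)C)c(C)oc(-c2ccc(OC(F)(F)F)cc2)n1.[OH2:9]`. The step is a proton shift from a nitrogen to the oxygen of the carbonyl group beside it, with water carrying the proton.

The substrate's five-membered ring holds two nitrogens, one oxygen and two carbons, and each of the two carbons bears a carbonyl oxygen. One ring nitrogen carries the chain with the carbon-carbon double bond. The other is N1, which bears H1 and stands between the two carbonyl carbons. One of these carbons is C3, and its carbonyl oxygen is O8. On the left of the arrow, the water oxygen O9 holds H9. On the right, O8 bears the former H9, N1 bears no hydrogen, and the water holds H1 in place of H9. The bonds N1-H1 and H9-O9 therefore have to break, while O8-H9 and H1-O9 form.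

Two hydrogens thus change partners, and the water oxygen takes part in both exchanges. Where does H1 stand between N1 and O9 in the transition structure, and where does H9 stand between O9 and O8? Which of the two new bonds to hydrogen is the shorter there? And what of C3, which is bonded to both N1 and O8 and carries no hydrogen on either side of the arrow?

In the reactant the calculation gives N1-H1 of length 1.02 Å at the reactant end and H9-O9 at 0.97 Å in the path's first minimum. The saddle point then shows N1-H1 of length 1.50 Å at the saddle point and H9-O9 at 1.11 Å in the transition state. As for the new bonds to hydrogen, H1-O9 in the transition structure, 1.08 Å, is shorter than O8-H9, 1.38 Å. The product has O8-H9 at 1.01 Å at the product end of the path and H1-O9 at 0.98 Å at the end of the path.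

Lengths are one measure of these bonds, and bond orders are another. Here the Wiberg bond orders stem from GFN2-xTB. Around H1 the saddle point has N1-H1 with a bond order of 0.20 at the transition state and H1-O9 with a bond order of 0.65; around H9 it has H9-O9 with a bond order of 0.58 and O8-H9 with a bond order of 0.25. C3 has C3-N1 with a bond order of 1.33 and C3-O8 with a bond order of 1.43.

What remains is the energy: how high is the transition state, and where does the step stand on the product side? Barriers are counted from the partners' complex, as gas-phase free energy (low modes treated after Grimme, at 298 K and 1 atm). The source of both energies and geometries is a neural network potential named OrbMol v2. The potential stands in for ωB97M-V/def2-TZVPD. A small network trained on related steps at the potential's target DFT level corrected each electronic energy. This step has a barrier that comes to 18.7 kcal/mol. Its balance is a 12.2 kcal/mol reaction energy from start to end of the path, the products lying together as one complex. Only one starting conformer and arrangement of the partners was followed. A hydrogen bond that is not drawn joins a hydroxyl hydrogen of the water that stays on its atom to a bridging oxygen of the substrate at the saddle point. Thermal terms come from the uncorrected potential.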